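`COB(OC)[C:3]1=[CH:5][C@@H:1]2[CH:4]=[CH:8][C@H:6]1[C:2](=O)[O:10]2`

I start with the atoms that must react. C1 carries the ring oxygen O10. C6 carries the carbonyl carbon C2. O10 and C2 are joined to each other, so these two atoms form a bridge between C1 and C6. The dimethoxyboryl group sits on C3, and C3 is bonded to C6. C3-C5 and C4-C8 are the two drawn double bonds. I fix that picture in my head, then I write the step out: `COB(OC)[C:3]1=[CH:5][C@@H:1]2[CH:4]=[CH:8][C@H:6]1[C:2](=O)[O:10]2>>O=[C:2]=[O:10].COB(OC)[c:3]1[cH:6][cH:8][cH:4][cH:1][cH:5]1`.

As drawn, from left to right, this step is a retro-Diels-Alder loss of carbon dioxide from the bicyclic adduct of a 2-pyrone and an alkyne.

I read off the changes. Two bonds break, C6-C2 and C1-O10. O10-C2 rises to a double bond in the carbon dioxide that leaves. That much is certain from the drawing alone.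

Now the expectations from the structures. The forecaster expected a very large driving force from the stable small molecule and the new benzene ring. It reasoned that so large a driving force should place the transition state early. The forecaster judged C1-O10 to be the weaker and more polar of the two bonds. It reasoned that O10 could carry negative charge and that C1 could pass positive character into the C4-C8 double bond. It expected C1-O10 to stretch ahead of C6-C2. The forecaster pictured one continuous descent in a single stage with no intermediate. It judged that mild heating should be enough for this step, so the barrier should be easy to reach.

I take the path now, from the reactant end onward. One convention from here on: unless something else is named, an energy here is an electronic energy at B3LYP-D3(BJ)/def2-SVP in the gas phase and a barrier is counted from the minimum at the reactant end of the path. For the bonds, the bond orders are of Wiberg's kind, in the IAO basis.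

Where does the transition state lie? 35% of the stretch of the path in which the bonds change lies before the transition state.

At that saddle point I watch C6-C2 and C1-O10. The point at 35% of the stretch of the path in which the bonds change has an electronic energy at B3LYP-D3(BJ)/def2-SVP in the gas phase of 15.4 kcal/mol above the minimum at the reactant end of the path, with 1.74 Å for C6-C2 (bond order 0.66), 1.94 Å for C1-O10 (0.44).

How far have the two breaking bonds come by then? The blind forecast that the transition state would be early holds: early or late is judged here by the bond orders: on average the two breaking bonds have come 39% of their way at the transition state (early under 40%, late over 60%), which makes it early; the place on the way, in per cent of the stretch, is a second measure.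

Do the bonds change together or one after the other? The blind forecast that C1-O10 would change before C6-C2 along the path holds: along the path C1-O10 changes before C6-C2. C1-O10 has made half of its change by 35% of the stretch of the path in which the bonds change, and C6-C2 has made half of its change by 51% of that stretch.

The shape of the path is my next item. The blind forecast that the path would run in one stage holds: along the path the bonds change in one stage.

I keep my eye on C6-C2 and C1-O10 and move on to the next point of the path. The point at 96% of the stretch of the path in which the bonds change has an electronic energy at B3LYP-D3(BJ)/def2-SVP in the gas phase of 23.1 kcal/mol below the minimum at the reactant end of the path, with 2.34 Å for C6-C2 (bond order 0.09), 2.38 Å for C1-O10 (0.02).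

At 96% of that stretch the path is not yet at its end: the energy there lies 28.0 kcal/mol above the minimum at the product end of the path. The step as a whole comes with a reaction energy that comes to -51.1 kcal/mol between the minima at the two ends of the path, in electronic energy at B3LYP-D3(BJ)/def2-SVP in the gas phase.

How high is the climb? The calculation gives a barrier of 20.4 kcal/mol above the minimum at the reactant end of the path, in electronic energy at ωB97M-V/def2-TZVP//B3LYP-D3(BJ)/def2-SVP in the gas phase. Beside it stands a barrier of 15.4 kcal/mol above the minimum at the reactant end of the path, in electronic energy at B3LYP-D3(BJ)/def2-SVP in the gas phase. The blind forecast of 23.0 kcal/mol for the barrier in electronic energy above the minimum at the reactant end of the path at B3LYP-D3(BJ)/def2-SVP in the gas phase turned out 7.6 kcal/mol too high.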